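`C[c:8]1[cH:7][cH:4]oc(=O)[cH:6]1.FC(F)(F)[C:3]#[CH:9]`

Let us begin with what the drawing gives us. On the ring the methyl group sits on C8, and C8 is bonded to C6 and C7. C6 stands next to the carbonyl carbon, and C4 carries the ring oxygen. On the alkyne, C3 bears the trifluoromethyl group and C9 bears a hydrogen. Here is the step as drawn: `C[c:8]1[cH:7][cH:4]oc(=O)[cH:6]1.FC(F)(F)[C:3]#[CH:9]>>C[C:8]1=[CH:7][C@H:4]2OC(=O)[C@@H:6]1[C:3](C(F)(F)F)=[CH:9]2`. As drawn, from left to right, this step is a Diels-Alder reaction of a 2-pyrone with an alkyne. We read off the new connections: C6 joins C3 and C4 joins C9, so C6-C3 and C4-C9 are the two bonds that form. The drawn product has double bonds at C8-C7 and C3-C9, and the ring oxygen and the carbonyl carbon now bridge C4 and C6.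

What should we look for from the structures alone? The forecaster judged the pyrone a poor diene. It reasoned that the ester group in the ring would draw electron density away and slow the reaction. The methyl group on C8 was thought to help only weakly. The forecaster argued that the trifluoromethyl group would lower the empty orbital of the alkyne, but that alkynes would still react less readily than alkenes. The forecaster inferred a value for the barrier from these effects. It reasoned that no zwitterion or diradical would be stabilised enough to intervene, so it expected the path to run in one stage. The forecaster argued that C3 would be the more electron-poor alkyne carbon, probably mistakenly, since a trifluoromethyl group usually makes the far carbon, here C9, the electron-poor end. It reasoned that C6 would have the larger coefficient in the filled orbital. It expected C6-C3 to change before C4-C9. It reasoned that the pyrone would have to give up its stabilisation, so it judged the transition state to be central.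

Now to the calculation. Unless something else is named, an energy here is an electronic energy at B3LYP-D3(BJ)/def2-SVP in the gas phase, and a barrier is counted from the complex of the two partners. Bond orders are Wiberg bond orders in the IAO basis and charges are IAO charges. Our eyes go to the two pairs of atoms, C6 with C3 and C4 with C9. At 25% of the stretch of the path in which the bonds change the electronic energy at B3LYP-D3(BJ)/def2-SVP in the gas phase is 21.2 kcal/mol above the complex of the two partners, with C6-C3 at 2.40 Å (bond order 0.16), C4-C9 at 2.42 Å (0.16).

Where on this stretch does the saddle point lie? The transition state comes at 40% of the stretch of the path in which the bonds change. The blind forecast that the transition state would be central does not hold: the two forming bonds have made 31% of their change in bond order at the transition state, on average: by that measure (under 40% early, over 60% late) it is early; where it lies on the way, in per cent of the stretch, is another measure.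

How do C4-C9 and C6-C3 stand against each other at that saddle point? At the transition state, C4-C9 and C6-C3 are about equally far along. The blind forecast that C6-C3 would change before C4-C9 along the path stays open: the calculation does not settle it. Turning to the shape of the path, the forecast that the path would run in one stage holds: the path has a single stage.

How high is the saddle point? The calculation finds a 26.7 kcal/mol barrier in electronic energy above the complex of the two partners at ωB97M-V/def2-TZVP//B3LYP-D3(BJ)/def2-SVP in the gas phase. On the path itself we meet a 23.7 kcal/mol barrier in electronic energy above the complex of the two partners at B3LYP-D3(BJ)/def2-SVP in the gas phase. The blind forecast of 27.0 kcal/mol for the barrier in electronic energy above the complex of the two partners at B3LYP-D3(BJ)/def2-SVP in the gas phase was 3.3 kcal/mol too high.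

We go on along the path and keep our eyes on C6-C3 and C4-C9. At 75% of the stretch of the path in which the bonds change the electronic energy at B3LYP-D3(BJ)/def2-SVP in the gas phase is 1.0 kcal/mol above the complex of the two partners, with C6-C3 at 1.88 Å (bond order 0.76), C4-C9 at 1.85 Å (0.80). At 75% of that stretch the path is not yet at its end: the energy there lies 37.7 kcal/mol above the minimum at the product end of the path. The calculation gives a reaction energy of -36.7 kcal/mol in electronic energy between the minima at the two ends of the path at B3LYP-D3(BJ)/def2-SVP in the gas phase.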